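`CC(C)[C@@:8](CC#N)([C:9](=[O:4])[O-:7])[N+:5](=O)[O-:6]`

Start with what is drawn. C8 carries an isopropyl group, a cyanomethyl group, the carboxylate carbon C9 and the nitro nitrogen N5. The cyano group stands one methylene away from C8. The step as drawn runs `CC(C)[C@@:8](CC#N)([C:9](=[O:4])[O-:7])[N+:5](=O)[O-:6]>>CC(C)[C:8](CC#N)=[N+:5]([O-])[O-:6].[C:9](=[O:4])=[O:7]`.

As drawn, from left to right, this step is a loss of carbon dioxide from a nitroacetate anion.

What has to change? C9-C8 breaks, C8-N5 rises to a double bond, the nitro group's N=O drops to a single bond, and C9 ends up in carbon dioxide, where O7-C9 rises to a double bond. The carbon dioxide leaves neutral, and the drawn negative charge moves from the carboxylate to the nitro oxygens.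

What might one anticipate from the structures alone? The forecaster reasoned that the electron pair of C9-C8 would stay on C8 and collapse into the nitro group. It judged the nitro group to be the decisive substituent. The cyanomethyl group should steady the growing charge on C8. Two polar groups on one carbon should repel each other and find relief when one leaves. The forecaster concluded that a barrier would still stand in the way. It thought the carboxylate charge would be somewhat better solvated than the shared charge of the product. It reasoned that this would cost a little, but that the step should still run downhill.

That leaves two questions open: how high is the saddle point, and which way does the energy go? A height needs its terms.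

What follows is electronic energy at ωB97M-V/def2-TZVP on geometries from B3LYP-D3(BJ)/ma-def2-SVP (with p functions on hydrogen) in a conductor-like polarizable continuum model of water, with each barrier counted from the reactant at its lowest located minimum, wherever nothing else is named; the geometries were optimised in that medium too.

The calculation finds a barrier that comes to 14.5 kcal/mol above the reactant at its lowest located minimum, in electronic energy at ωB97M-V/def2-TZVP//B3LYP-D3(BJ)/ma-def2-SVP (with p functions on hydrogen) in a conductor-like polarizable continuum model of water.

The blind forecast of 19.0 kcal/mol for the barrier in electronic energy above the reactant at its lowest located minimum at ωB97M-V/def2-TZVP//B3LYP-D3(BJ)/ma-def2-SVP (with p functions on hydrogen) in a conductor-like polarizable continuum model of water lies 4.5 kcal/mol over the calculated value.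

A height also needs a start. The path has a reactant end of its own, and that minimum is a second possible zero. From it the climb shows a barrier that comes to 14.5 kcal/mol above the minimum at the reactant end of the path, in electronic energy at ωB97M-V/def2-TZVP//B3LYP-D3(BJ)/ma-def2-SVP (with p functions on hydrogen) in a conductor-like polarizable continuum model of water.

Does the height depend on the method as well? The geometries can stay as they are while the energy is taken again with other functionals.

On the geometries optimised at B3LYP-D3(BJ)/ma-def2-SVP (with p functions on hydrogen), the saddle point's and those of the minima on both sides, the barrier in electronic energy above the reactant at its lowest located minimum in a conductor-like polarizable continuum model of water comes to 10.5 kcal/mol at B3LYP-D3(BJ)/ma-def2-SVP (with p functions on hydrogen), 8.4 kcal/mol at B3LYP-D3(BJ)/def2-TZVP, 13.2 kcal/mol at M06-2X/def2-TZVP, 11.7 kcal/mol at PBE0-D3(BJ)/def2-TZVP and 14.5 kcal/mol at ωB97M-V/def2-TZVP.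

Where does the step lead, then? Three numbers address that, each with its own footing. The path's two ends show a 7.7 kcal/mol reaction energy between the minima at the two ends of the path, in electronic energy at ωB97M-V/def2-TZVP//B3LYP-D3(BJ)/ma-def2-SVP (with p functions on hydrogen) in a conductor-like polarizable continuum model of water. The calculation also holds a 5.8 kcal/mol reaction energy between the minima at the two ends of the path, in electronic energy at B3LYP-D3(BJ)/ma-def2-SVP (with p functions on hydrogen) in a conductor-like polarizable continuum model of water. The separate molecules show an 11.0 kcal/mol reaction energy between the separate, relaxed molecules of the two sides, in electronic energy at ωB97M-V/def2-TZVP//B3LYP-D3(BJ)/ma-def2-SVP (with p functions on hydrogen) in a conductor-like polarizable continuum model of water. On the energy of the whole step, the blind forecast of -10.0 kcal/mol for the reaction energy in electronic energy between the separate, relaxed molecules of the two sides at ωB97M-V/def2-TZVP//B3LYP-D3(BJ)/ma-def2-SVP (with p functions on hydrogen) in a conductor-like polarizable continuum model of water lies 21.0 kcal/mol under the calculated value.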